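The question is how high the barrier of the step `[O:10]=[CH:11][C@]1(C)[C@@H]2CCC([C@@H]([C@]2(CCC1=O)C)/C=C/C1C(=O)OCC=1)=C.C1CC[C@@H]([C:5]([OH:2])=O)[N:9]1[C:7]1=[CH:1]COCC1>>[C@@H:1]1(COCC/[C:7]1=[N+:9]1\CCC[C@H]1[C:5](=O)[O-:2])[C@@H:11]([OH:10])[C@@]1([C@H]2[C@](C)(CCC1=O)[C@H](C(=C)CC2)/C=C/C1=CCOC1=O)C` is, and how long C11-C1 and H2-O2 are at its transition state.

The forecaster's first thought on seeing the structures was that enamine carbon C1 should attack aldehyde carbon C11, while the acid should pass H2 to O10. The forecaster pictured both events in one cyclic transition state. In the gas phase a naked alkoxide beside an iminium would be very unfavourable, so the proton should move along with the new carbon-carbon bond. The forecaster reasoned that the quaternary carbon beside the aldehyde would hinder the approach of the enamine carbon. It also thought that the ring of the enamine would add to this hindrance. The nearby ketone should give some activation, but the forecaster judged that the hindrance would outweigh it. Separating charge in the gas phase should cost energy, but the forecaster argued that the internal proton transfer would offset that cost. It guessed that these effects would leave the barrier a little above that of a simple aldehyde. The forecaster expected C11-C1 at the saddle to be typical of an enamine addition. It expected H2-O2 to be stretched from its normal length.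

As drawn, C11-C1 and O10-H2 form and H2-O2 breaks. C7-C1 turns into a single bond, N9-C7 becomes double and C11-O10 falls to a single bond. The product carries a formal positive charge on N9 and a formal negative charge on O2.

The change drawn is an addition of a proline enamine to an aldehyde.

The neural network potential OrbMol v2 produced both geometries and energies.

In what follows, the zero is the complex of the two partners, with gas-phase electronic energy.

Now the energy. The climb to the saddle point comes out as a barrier of 31.2 kcal/mol; the blind forecast of 14.0 kcal/mol for the barrier lay 17.2 kcal/mol too low. The step as a whole comes with a 14.1 kcal/mol reaction energy from one end of the path to the other. One arrangement and conformer of the partners was followed, and a lower one is not ruled out.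

Turning to the geometry of the carbon framework, the saddle point shows a C11-C1 length of 2.03 Å at the saddle; the guess of 2.00 Å for C11-C1 was 0.03 Å too short. The product side has C11-C1 measuring 1.59 Å at the product end.

The remaining bonds are best read from how far each has changed. Bond orders are Wiberg's, taken from GFN2-xTB. Around the aldehyde carbon, the saddle point shows a C11-C1 bond order of 0.42 at the saddle point and a C11-O10 bond order of 1.44. The enamine unit there has a C7-C1 bond order of 1.31 and an N9-C7 bond order of 1.41. The acid group carries an O2-C5 bond order of 1.25. Around the proton, the same structure has an O10-H2 bond order of 0.23 and an H2-O2 bond order of 0.60.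

The proton's two partners remain. On the aldehyde oxygen, the saddle point has O10-H2 of length 1.38 Å at the saddle, and the product side has O10-H2 at 1.00 Å at the product end. For the bond that breaks, the reactant side has an H2-O2 separation of 0.98 Å at the reactant end and the saddle point has H2-O2 at 1.07 Å at the saddle; the guess of 1.15 Å for H2-O2 proved 0.08 Å too long. The potential imitates ωB97M-V in def2-TZVPD. The energy of the saddle point was lowered by three tenths of a kcal/mol, a correction fitted to DFT on like steps. Electronic energies include no zero-point energy, while a hydrogen moves in this step.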